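I start with what stands on the reacting atoms. The first partner is `[CH:1]#[N+:9][NH-:6]`. It is a chain of three heavy atoms: C1, N9 and N6. C1 is triple-bonded to N9, and N9 is singly bonded to N6. C1 carries one hydrogen and N6 carries one hydrogen. N9 has the positive formal charge and N6 the negative one.

The second partner is `COC(=O)c1ccc([C:7]#[C:2]C)cc1`. Its triple bond runs from C7 to C2. C7 carries the benzene ring, and that ring holds the ester group para to C7. C2 carries a methyl group.

Each partner offers two ends. That gives two ways to join them, and I write both. Path 2 is `[CH:1]#[N+:9][NH-:6].COC(=O)c1ccc([C:7]#[C:2]C)cc1>>COC(=O)c1ccc(-[c:7]2[cH:1][n:9][nH:6][c:2]2C)cc1`. Here C1-C7 forms and N6-C2 forms. Path 1 is `[CH:1]#[N+:9][NH-:6].COC(=O)c1ccc([C:7]#[C:2]C)cc1>>COC(=O)c1ccc(-[c:7]2[nH:6][n:9][cH:1][c:2]2C)cc1`. Here C1-C2 forms and N6-C7 forms. Two bonds form on each path, and each path closes a ring of five atoms. On path 2, N6 ends up beside the methyl-bearing carbon. On path 1, N6 ends up beside the aryl-bearing carbon.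

Which pairing should have the lower barrier? The forecaster reasoned that the highest occupied orbital of the first partner would have its largest coefficient on C1. The forecaster reasoned that conjugation with the ring and the pull of the ester would put the larger coefficient of the lowest unoccupied orbital of the alkyne on C2. The forecaster judged that the best orbital match would pair C1 with C2 and N6 with C7. The forecaster expected that path 1 would have the lower barrier.

Unless something else is named, an energy here is an electronic energy at ωB97M-V/def2-TZVP on geometries from B3LYP-D3(BJ)/def2-SVP in the gas phase and a barrier is counted from the separated molecules. The blind forecast that path 1 would have the lower barrier does not hold: the barrier in electronic energy above the separated molecules at ωB97M-V/def2-TZVP//B3LYP-D3(BJ)/def2-SVP in the gas phase on path 1, 10.9 kcal/mol, and that on path 2, 10.7 kcal/mol, are about the same.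

Now I walk each path to its saddle point. I need one more convention before I judge how far the bonds have come. Bond orders are Wiberg bond orders in the IAO basis and charges are IAO charges, at B3LYP-D3(BJ)/def2-SVP.

I take path 2 first. The optimised structure has C1-C7 at 2.32 Å and N6-C2 at 2.39 Å at the transition state of path 2. At the transition state of path 2, C1-C7 and N6-C2 are about equally far along. The two alkyne carbons come next: the calculation has C7 with a charge of -0.09 e at the transition state of path 2 and C2 with a charge of 0.00 e.

Now I turn to path 1. Its saddle point has C1-C2 at 2.28 Å and N6-C7 at 2.50 Å at the transition state of path 1. Its alkyne carbons show C2 with a charge of -0.04 e and C7 with a charge of -0.06 e.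

Where on the way to the ring do these two structures stand? The transition state is early in both paths. And the two ends of the first partner? The two paths are about the same in the charge on C1 and the charge on N6, all at the transition state.

I set the barriers side by side. The barrier in electronic energy above the separated molecules at ωB97M-V/def2-TZVP//B3LYP-D3(BJ)/def2-SVP in the gas phase of path 2 and that of path 1 lie 0.2 kcal/mol apart, which counts as about the same. Path 2 and path 1 lie too close to name a winner.

Next I look at the two products. The reaction energy in electronic energy between the separate, relaxed molecules of the two sides at ωB97M-V/def2-TZVP//B3LYP-D3(BJ)/def2-SVP in the gas phase on path 2, -109.2 kcal/mol, is lower than that on path 1, -107.7 kcal/mol.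

One more comparison of the barriers remains. The barrier in electronic energy above the separated molecules at B3LYP-D3(BJ)/def2-SVP in the gas phase on path 1, 7.7 kcal/mol, and that on path 2, 8.2 kcal/mol, are about the same.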